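The forecaster could see the two structures, the list of bonds that change, the method and the medium, and no number from any calculation. No barrier, no bond length and no charge was in front of it. The step as drawn is `C=[CH:2][C:1](=O)/[CH:7]=[N:3]/C>>C=[CH:2][CH:7]1[N:3](C)[C:1]1=O`.

Read the left side first. C1 is a carbonyl carbon that carries a vinyl group through C2 and is joined to C7. C7 is an imine carbon, double-bonded to N3, and N3 bears a methyl group. On the right side, C7 carries the vinyl group, and C7, N3 and C1 make a ring of three atoms with the carbonyl on C1. So C1-C2 breaks, a new bond C7-C2 forms, a new bond C1-N3 closes the ring, and C7-N3 drops to a single bond.

From these structures alone, the forecaster pictured a vinyl group shifting from the carbonyl carbon to the neighbouring imine carbon. The forecaster reasoned that the nitrogen lone pair would swing round onto the carbon being vacated. A migration that closes a small ring around a carbonyl and a nitrogen should be costly. The forecaster argued that the product would lie well above the reactant because the carbonyl, imine and vinyl groups would lose their extended conjugation. The forecaster concluded that the transition state would look like the product and sit late on the path. The forecaster judged that a vinyl group should migrate more readily than a saturated alkyl group. The forecaster also judged that the nitrogen with its methyl group should be a reasonable nucleophile. The forecaster reasoned that neither feature would offset the cost of the new ring. The forecaster pictured C2 bridging C1 and C7 at the transition state, with C1-C2 clearly stretched. The forecaster assumed that C1-N3 would be nearly complete by that point.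

Now to the calculation. Unless something else is named, an energy here is an electronic energy at ωB97M-V/def2-TZVP on geometries from B3LYP-D3(BJ)/def2-SVP in the gas phase, and a barrier is counted from the minimum at the reactant end of the path. The calculation locates a saddle point with a single imaginary frequency of 434i cm-1. The path runs in one stage. C1, C2, C7 and N3 form a ring of four atoms at the transition state.

Start with the cost of the whole change. The overall conversion carries a reaction energy in electronic energy between the minima at the two ends of the path at ωB97M-V/def2-TZVP//B3LYP-D3(BJ)/def2-SVP in the gas phase that comes to 17.3 kcal/mol. The step itself has a barrier in electronic energy above the minimum at the reactant end of the path at ωB97M-V/def2-TZVP//B3LYP-D3(BJ)/def2-SVP in the gas phase that comes to 80.4 kcal/mol. The blind forecast of 55.0 kcal/mol for the barrier in electronic energy above the minimum at the reactant end of the path at ωB97M-V/def2-TZVP//B3LYP-D3(BJ)/def2-SVP in the gas phase came out 25.4 kcal/mol too low.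

Next come the bonds, one at a time, beginning with the bond that is being cut. The path has C1-C2 at 1.48 Å at the reactant end of the path and C1-C2 at 1.96 Å at the transition state. The forecast of 2.05 Å for C1-C2 came out 0.09 Å too long, which counts as a hit.

The vinyl group's new bond to the imine carbon appears as C7-C2 at 1.69 Å and C7-C2 at 1.49 Å at the product end of the path. For the ring bond to nitrogen, the path has C1-N3 at 1.33 Å and C1-N3 at 2.28 Å at the transition state. The forecast of 1.95 Å for C1-N3 came out 0.33 Å too short.

Lengths give one view of the saddle point, and electron bookkeeping gives another. The charges are IAO charges and the bond orders are of Wiberg's kind, in the IAO basis, at B3LYP-D3(BJ)/def2-SVP. The structure at the saddle point has C7-C2 with a bond order of 0.69 at the transition state and C1-C2 with a bond order of 0.33, along with C1-N3 with a bond order of 0.22. The old imine bond shows up as C7-N3 with a bond order of 1.24.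

A look at the charges on the two atoms of the ring bond comes next. For the carbonyl carbon, the path shows a charge of 0.34 e on C1 at the reactant end of the path and a charge of 0.48 e on C1 at the transition state. For the nitrogen, it shows a charge of -0.23 e on N3 at the reactant end of the path and a charge of -0.46 e on N3 at the transition state.

The motion across the saddle point is the next thing a chemist would want to see. Of the stretching of the three forming and breaking bonds in the imaginary mode, C1-C2 makes up 55%. Of the stretching of the three forming and breaking bonds in the imaginary mode, C1-N3 makes up 2%. Following the path itself, along the path C1-C2 and C7-C2 change together, and along the path C1-N3 lags behind C7-C2.

That leaves the position of the saddle point along the path. C7-C2 has made 66% of its change in bond order at the transition state, and C1-C2 has made 69% of its change in bond order. C1-N3 has made 17% of its change in bond order. The calculation puts a synchronicity of 0.67 at the transition state on the step. The three forming and breaking bonds have made 51% of their change in bond order on average at the transition state. The blind forecast that the transition state would be late does not hold: this is a central transition state.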